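`CC[C@@:1]1(c2ccncc2)[CH2:3][C:5](=O)[O:6]1>>CC[C:1](c1ccncc1)=[CH2:3].O=[C:5]=[O:6]`

`CC[C@@:1]1(C2CCCC2)[CH2:3][C:5](=O)[O:6]1>>CC[C:1](C1CCCC1)=[CH2:3].O=[C:5]=[O:6]`

Read from left to right, both reactions drawn here are of one class: each is a loss of carbon dioxide from a beta-lactone ([2+2] cycloreversion to an alkene).

In both the 4-pyridyl member and the cyclopentyl member, the reactant is a four-membered lactone ring built from C1, C3, C5 and O6. C1 is a quaternary carbon bonded to O6, to C3, to an ethyl group and to one other substituent. C3 is a methylene carbon between C1 and C5, and C5 is the carbonyl carbon, bonded to O6 and bearing the exocyclic oxygen. The drawn change is the same in both reactions: C3-C5 breaks and C1-O6 breaks, and no bond forms between atoms that were unbonded. C3-C1 rises to a double bond, and O6-C5 rises to a double bond. The one group that differs stands directly on C1, a ring atom at one end of C1-O6. In the 4-pyridyl member it is a six-membered pyridine ring, attached through the carbon opposite its nitrogen; in the cyclopentyl member it is a saturated five-membered carbon ring, attached through one ring carbon. The products are carbon dioxide, made up of C5, O6 and the carbonyl oxygen, and an alkene in which C1 keeps the ethyl group and the varied group and C3 is the methylene end.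

Both media use one set of geometries, optimised in the gas phase; two barriers that lie 1.0 kcal/mol or less apart count as too close to call; the numbers compared are electronic energies at B3LYP-D3(BJ)/def2-SVP; for either member a barrier is the height above the reactant at its lowest located minimum. In the gas phase one finds a barrier of 34.5 kcal/mol for the 4-pyridyl member and of 31.9 kcal/mol for the cyclopentyl member: the two lie 2.6 kcal/mol apart, and the cyclopentyl member has the lower barrier. The barriers in a conductor-like polarizable continuum model of toluene are 32.4 kcal/mol for the 4-pyridyl member and 29.7 kcal/mol for the cyclopentyl member: the two lie 2.7 kcal/mol apart, and the cyclopentyl member has the lower barrier. Going from the gas phase to the conductor-like model of toluene, the barrier of the 4-pyridyl member moves by -2.1 kcal/mol, that of the cyclopentyl member by -2.2 kcal/mol; taken as the cyclopentyl member's barrier less the 4-pyridyl member's, the gap is -2.6 kcal/mol in the gas phase and -2.7 kcal/mol in the conductor-like model of toluene, a move of 0.1 kcal/mol. Among 196 counted pairs that 106 reactions of the class form, a barrier's move has a median size of 2.2 kcal/mol, a gap's move one of 0.8 kcal/mol, and eight of ten gaps move by no more than 1.6 kcal/mol; the order that is called in the gas phase, in 151 pairs, stands in the conductor-like model of toluene in 145, is turned round in none and is too close to call in 6; this pair is one of those counted. With a further pair of the class in view, what the gap is in the gas phase serves as the estimate in the conductor-like model of toluene, and eight of ten stay within 1.6 kcal/mol of that; the barriers themselves move at least twice as far: 2.2 kcal/mol in the median against 0.8 kcal/mol; the 1.6 kcal/mol comes from the spread of the gaps' moves and says nothing of the error of the continuum model. With 0.1 kcal/mol, the move of this pair's gap lies within the allowance of 1.6 kcal/mol; the order of the two holds, with the cyclopentyl member the lower in the gas phase as in the conductor-like model of toluene.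

How often such an estimate holds was counted on some computed cases of the class; for further cases it may hold less often.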